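The bonds to make and break can be read straight off the drawing, `C[N:6](C)[C@H:1](N)[CH2:5][C:7]#N>>N[CH:1]=[CH2:5].C[N:6](C)[C:7]#N`: N6-C7 forms, C5-C7 breaks, C1-N6 breaks, and C1-C5 rises to a double bond. One molecule goes in and two come out. The amino group stays on C1, and the methylene carbon C5 ends up as the other end of the new double bond. The dimethylamino nitrogen N6 swaps its partner, from C1 to C7, and C7 is the carbon of the cyano group, which walks off with it. One fragment carries the amino group and the double bond, the other the dimethylamino group on the cyano carbon. At the saddle point the reacting atoms form a ring of four atoms: C1, C5, C7 and N6. The saddle point and the minima on both sides were optimised at B3LYP-D3(BJ)/def2-SVP in the gas phase; the other two levels, M06-2X/def2-TZVP and ωB97M-V/def2-TZVP, are single points on those same structures.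

For anyone planning around a step like this, the questions are plain. How high is the barrier at the level that found the structures? What do the other two levels give for this same saddle point? What is the energy change between the two ends of the path? And how far apart do the numbers lie?

Unless something else is named, an energy here is an electronic energy at B3LYP-D3(BJ)/def2-SVP in the gas phase, and a barrier is counted from the minimum at the reactant end of the path. For the step as optimised, the calculation gives a barrier of 60.7 kcal/mol in electronic energy above the minimum at the reactant end of the path at B3LYP-D3(BJ)/def2-SVP in the gas phase. Taken over unchanged, the same saddle point and minima carry a barrier of 68.7 kcal/mol in electronic energy above the minimum at the reactant end of the path at M06-2X/def2-TZVP//B3LYP-D3(BJ)/def2-SVP in the gas phase. A further single point on those structures yields a barrier of 67.9 kcal/mol in electronic energy above the minimum at the reactant end of the path at ωB97M-V/def2-TZVP//B3LYP-D3(BJ)/def2-SVP in the gas phase.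

The ends of the path have a number of their own at each level. The level of the geometry has a 14.3 kcal/mol reaction energy in electronic energy between the minima at the two ends of the path at B3LYP-D3(BJ)/def2-SVP in the gas phase. Next in the same order stands a 17.2 kcal/mol reaction energy in electronic energy between the minima at the two ends of the path at M06-2X/def2-TZVP//B3LYP-D3(BJ)/def2-SVP in the gas phase. The remaining single point carries a 17.9 kcal/mol reaction energy in electronic energy between the minima at the two ends of the path at ωB97M-V/def2-TZVP//B3LYP-D3(BJ)/def2-SVP in the gas phase.

Back to the barrier, with each single point laid beside the level of the geometry, in the same order as before. Set against B3LYP-D3(BJ)/def2-SVP, M06-2X/def2-TZVP//B3LYP-D3(BJ)/def2-SVP raises the barrier, counted from the minimum at the reactant end of the path, by 8.0 kcal/mol, both in electronic energy in the gas phase. For the other single point, set against B3LYP-D3(BJ)/def2-SVP, ωB97M-V/def2-TZVP//B3LYP-D3(BJ)/def2-SVP raises the barrier, counted from the minimum at the reactant end of the path, by 7.1 kcal/mol, both in electronic energy in the gas phase.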